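Start with the bonds that have to be made and broken in `C/[CH:9]=[CH:8]/[CH:1]=[CH2:2].O=C1C=CC(=O)[CH:5]=[C:4]1Cl>>C[C@H:9]1[CH:8]=[CH:1][CH2:2][C@@H:5]2C(=O)C=CC(=O)[C@:4]12Cl`: which are they, by their atom labels? As drawn, from left to right, this step is a Diels-Alder reaction. Two new bonds form, C2-C5 and C9-C4, and no bond between two atoms is lost outright. What happens to the others? C2-C1 drops to a single bond, C8-C9 drops to a single bond, C5-C4 drops to a single bond, and C1-C8 rises to a double bond.

Now, what are the two molecules? The diene `[CH2:2]=[CH:1]/[CH:8]=[CH:9]/C` is an open chain of five carbons. You find a methyl group on C9, and the other end of the diene, C2, is a methylene end. The partner `O=C1C=CC(=O)[C:4](Cl)=[CH:5]1` is a quinone: a six-membered ring with two carbonyl groups and two carbon-carbon double bonds. Only the double bond C5-C4 reacts; the other one stands unchanged in the product. C4 bears the chlorine and is bonded to one carbonyl carbon, while C5 bears a hydrogen and is bonded to the other carbonyl carbon. Which end meets which? The methyl-bearing C9 meets the chlorine-bearing C4, and the methylene end C2 meets C5.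

In the product a new ring runs through C2, C1, C8, C9, C4 and C5, and it shares the C4-C5 bond with the quinone ring. C4 now carries four single bonds: to chlorine, C5, C9 and a carbonyl carbon. At the saddle point the reacting atoms form a ring of six atoms, and the shape is exo.

Electronic energies in the gas phase, barriers from the separated molecules; both levels on geometries from B3LYP-D3(BJ)/def2-SVP. +8.1 kcal/mol: by so much this step's barrier moves from B3LYP-D3(BJ)/def2-SVP, 7.0 kcal/mol, to ωB97M-V/def2-TZVP, 15.1 kcal/mol. Among the 3,831 steps of its class computed alike the median move is +6.7 kcal/mol; between +4.2 kcal/mol and +8.0 kcal/mol lie eight of ten: this step lies over the upper end of that span. For a next step of this class computed alike: add the class's median to the barrier at B3LYP-D3(BJ)/def2-SVP and allow for 2.5 kcal/mol: so near the sum came to the barrier at ωB97M-V/def2-TZVP in eight of ten or more of these steps. For this step too the sum came within the allowance: 13.7 kcal/mol, 1.4 kcal/mol from its barrier at ωB97M-V/def2-TZVP.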